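`CC(C)[N+:9](=[CH2:1])[B-:4](F)(F)[CH2:8]/[CH:7]=[CH:3]/C>>CC(C)[N:9]([CH2:1][C@H:3](C)[CH:7]=[CH2:8])[B:4](F)F`

`COC[N+:9](=[CH2:1])[B-:4](F)(F)[CH2:8]/[CH:7]=[CH:3]/C>>COC[N:9]([CH2:1][C@@H:3](C)[CH:7]=[CH2:8])[B:4](F)F`

As drawn, from left to right, either reaction is a transfer of the allyl group from boron to the imine carbon within the adduct of an allylborane with an imine, over a ring of six, giving an aminoborane.

The single change between the two structures is the group on N9: an isopropyl group in the isopropyl member, a methoxymethyl group in the methoxymethyl member. In the isopropyl member, the carbon attached to N9 bears two methyl groups; in the methoxymethyl member, it is a methylene carbon bearing a methoxy group. In each reactant, N9 carries a formal positive charge, is double-bonded to the methylene carbon C1 and is bonded to B4. B4 carries a formal negative charge and two fluorines, and it holds the allyl chain through C8. C7 and C3 complete that chain, with a trans double bond between them and a methyl group on C3. In both reactions, the new bond C3-C1 forms and C8-B4 breaks. C3-C7 drops to a single bond, C7-C8 rises to a double bond, and N9-C1 drops to a single bond. The ring of six runs through C1, N9, B4, C8, C7 and C3. The varied group stands outside this ring on N9, next to C1 of the forming bond and B4 of the breaking bond. Each product is a neutral aminoborane: N9 carries its group, the difluoroboryl group and C1, and C1 is joined to C3, which bears the methyl group and the vinyl group of C7 and C8.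

Two barriers that lie 1.0 kcal/mol or less apart count as too close to call; the zero of both barriers is the reactant at its lowest located minimum; each structure is the one optimised at B3LYP-D3(BJ)/def2-SVP, whatever the level of its energy; the barriers are given in electronic energy, in the gas phase.

At B3LYP-D3(BJ)/def2-SVP the barrier is 7.5 kcal/mol for the isopropyl member and 3.2 kcal/mol for the methoxymethyl member: the methoxymethyl member has the lower barrier, by 4.3 kcal/mol.

At B3LYP-D3(BJ)/def2-TZVP one finds a barrier of 9.0 kcal/mol for the isopropyl member and of 4.6 kcal/mol for the methoxymethyl member: the methoxymethyl member has the lower barrier, by 4.4 kcal/mol.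

The change from B3LYP-D3(BJ)/def2-SVP to B3LYP-D3(BJ)/def2-TZVP moves the isopropyl member's barrier by +1.5 kcal/mol and the methoxymethyl member's by +1.4 kcal/mol; the gap between the two, counted as the methoxymethyl member's barrier less the isopropyl member's, changes from -4.3 kcal/mol to -4.4 kcal/mol, by 0.1 kcal/mol.

For the 101 pairs counted in this class, which 97 reactions make up, a gap moves by 0.3 kcal/mol in the median where a barrier moves by 1.5 kcal/mol (sizes alone), and by 0.5 kcal/mol or less in eight pairs of ten; the order that is called at B3LYP-D3(BJ)/def2-SVP, in 71 pairs, stands at B3LYP-D3(BJ)/def2-TZVP in 66, is turned round in none and is too close to call in 5; this pair is one of those counted.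

Turning to a further pair of the class, carry the gap over from B3LYP-D3(BJ)/def2-SVP to B3LYP-D3(BJ)/def2-TZVP unchanged and allow 0.5 kcal/mol, which covers eight cases of ten; against a gap's 0.3 kcal/mol, a barrier's own median move is 1.5 kcal/mol: twice as much or more; none of these numbers says how accurate either level is.

Here the gap moves by 0.1 kcal/mol, which is within the allowance of 0.5 kcal/mol; the pair's order holds: the methoxymethyl member has the lower barrier at B3LYP-D3(BJ)/def2-SVP and at B3LYP-D3(BJ)/def2-TZVP.

How often such an estimate holds was counted on some computed cases of the class; for further cases it may hold less often.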